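`[CH:3]#[N+:4][S-:1].C[C:9](C)=[CH:5]CC#N`

Student: What happens to the barrier of this ring-forming reaction when the cyanomethyl group on C5 is replaced by a pentafluorophenyl group?

Tutor: Let us begin with the drawing, `[CH:3]#[N+:4][S-:1].C[C:9](C)=[CH:5]CC#N>>C[C:9]1(C)[CH:3]=[N:4][S:1][C@@H:5]1CC#N` for the cyanomethyl member and `[CH:3]#[N+:4][S-:1].C[C:9](C)=[CH:5]c1c(F)c(F)c(F)c(F)c1F>>C[C:9]1(C)[CH:3]=[N:4][S:1][C@@H:5]1c1c(F)c(F)c(F)c(F)c1F` for the pentafluorophenyl member. The alkene carbon C9 carries two methyl groups, and its neighbour C5 carries one hydrogen and the group that varies. In `[CH:3]#[N+:4][S-:1]` the end atoms are C3 and S1, with N4 between them. C3-C9 forms, S1-C5 forms, and a ring closes. C9-C5 drops to a single bond, and C3-N4 drops from a triple to a double bond. The changed group stands on C5, an atom that gains a bond. In the cyanomethyl member a methylene joins C5 to the cyano group. In the pentafluorophenyl member the fluorinated ring is bonded straight to C5.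

What might one guess from these structures before any calculation? The forecaster reasoned that donation from the small molecule into the empty orbital of the alkene would be decisive. It expected the conjugated, fluorinated ring to lower that orbital much more than a cyanomethyl group would. It reasoned that the two new bonds would develop to different degrees and leave partial negative character on C5. The forecaster thought that the ring would delocalize that charge, while a cyanomethyl group could offer only a weaker inductive pull. The forecaster judged that conjugation in the starting alkene and twisting of the ring would offset this gain only in part. The forecaster concluded that the pentafluorophenyl member would have the lower barrier, and it guessed a size for the gap.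

Energies are given in electronic energy at ωB97M-V/def2-TZVP//B3LYP-D3(BJ)/def2-SVP in the gas phase, unless something else is named, and a barrier is counted from the separated molecules. Take the order of the two members first: the blind forecast that the pentafluorophenyl member would have the lower barrier does not hold: the barrier in electronic energy above the separated molecules at ωB97M-V/def2-TZVP//B3LYP-D3(BJ)/def2-SVP in the gas phase for the pentafluorophenyl member, 11.8 kcal/mol, is higher than that for the cyanomethyl member, 10.6 kcal/mol. As for the size of the gap, the blind forecast of 2.0 kcal/mol for the gap by which the pentafluorophenyl member would lie below the other, both barriers taken in electronic energy above the separated molecules at ωB97M-V/def2-TZVP//B3LYP-D3(BJ)/def2-SVP in the gas phase, came out 3.2 kcal/mol too large. Stated from one member to the other, the barrier in electronic energy above the separated molecules at ωB97M-V/def2-TZVP//B3LYP-D3(BJ)/def2-SVP in the gas phase of the pentafluorophenyl member lies 1.2 kcal/mol above that of the cyanomethyl member.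

Now look at the two transition states. C5 carries the changed group, and the bond to ask about next is S1-C5. In the calculation, S1-C5 at the transition state of the cyanomethyl member, 2.83 Å, is shorter than that bond at the transition state of the pentafluorophenyl member, 2.89 Å. Now take C3-C9, at the other end of the alkene, with S1-C5 beside it: the cyanomethyl member shows lengths of 2.21 Å for C3-C9 and 2.83 Å for S1-C5 at the transition state of the cyanomethyl member, and the pentafluorophenyl member shows lengths of 2.19 Å for C3-C9 and 2.89 Å for S1-C5 at the transition state of the pentafluorophenyl member.

To say how far each bond has come, we need a measure: by bond order is meant the Wiberg bond order in the IAO basis, at B3LYP-D3(BJ)/def2-SVP. On that measure, the two members are about the same in the C3-C9 distance, the share of its change in bond order that C3-C9 has made and the share of its change in bond order that S1-C5 has made, all at the transition state. The transition state is early in both members.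

Then there is the place where the step ends: the reaction energy in electronic energy between the separate, relaxed molecules of the two sides at ωB97M-V/def2-TZVP//B3LYP-D3(BJ)/def2-SVP in the gas phase for the pentafluorophenyl member, -49.0 kcal/mol, is higher than that for the cyanomethyl member, -52.1 kcal/mol. Finally, the barrier in electronic energy above the separated molecules at B3LYP-D3(BJ)/def2-SVP in the gas phase for the cyanomethyl member, 5.8 kcal/mol, and that for the pentafluorophenyl member, 5.6 kcal/mol, are about the same.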